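`C[c:5]1[n:4][n:2](-c2cc(F)cc(F)c2)[c:3](=O)[o:6]1>>C[C:5]#[N+:4][N-:2]c1cc(F)cc(F)c1.O=[C:3]=[O:6]`

`COC(=O)C[n:2]1[n:4][c:5](C)[o:6][c:3]1=O>>COC(=O)C[N-:2][N+:4]#[C:5]C.O=[C:3]=[O:6]`

The two reactions shown share their class: either one, taken from left to right as drawn, is a loss of carbon dioxide from a 1,3,4-oxadiazol-2(3H)-one to a nitrile imine.

One group is changed between the two structures, the group on N2: a 3,5-difluorophenyl ring in the 3,5-difluorophenyl member, a (methoxycarbonyl)methyl group in the (methoxycarbonyl)methyl member. On the left-hand side of each reaction stands one molecule, built on a five-membered ring. Its ring atoms run N2, C3, O6, C5, N4 and back to N2; C3 carries a doubly bonded oxygen and C5 a methyl group. On the right-hand side stand two molecules: carbon dioxide, made up of C3 and its two oxygens, and the nitrile imine, an open chain running C5, N4, N2, with a positive formal charge on N4 and a negative one on N2. For both members the same bonds change. C5-O6 and N2-C3 break. No bond joins a new pair of atoms. C3-O6 rises to a double bond. C5-N4 is a double bond on the left-hand side and a triple bond on the right-hand side. The changed group sits directly on N2, an atom whose bonds change, on both sides: on the left-hand side N2 is in the ring, on the right-hand side it is the end of the chain. In the 3,5-difluorophenyl member a ring carbon is bonded to N2 and the two fluorines stand further off; in the (methoxycarbonyl)methyl member a methylene carbon is bonded to N2 and the ester group stands further off.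

Two reaction energies within 1.0 kcal/mol of each other are too close to call; otherwise the more negative one is named as the lower; what is compared throughout is the reaction energy at B3LYP-D3(BJ)/def2-SVP in the gas phase; for both members the reaction energy is taken between the separate, relaxed molecules of the two sides, right-hand side less left-hand side; the structures of reactants and products were optimised once, at B3LYP-D3(BJ)/def2-SVP, and their harmonic frequencies come from that level too; the conditions behind a free energy are an ideal gas at 1 atm for each molecule, and 298.15 K; one molecule ends as two in both reactions: translation and rotation are gained at the cost of vibration, a gain of entropy that the free energy counts and the electronic energy does not.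

In electronic energy, 43.6 kcal/mol is computed as the reaction energy of the 3,5-difluorophenyl member, 48.3 kcal/mol as that of the (methoxycarbonyl)methyl member: the 3,5-difluorophenyl member is lower in reaction energy by 4.7 kcal/mol.

The reaction energies in free energy are 27.2 kcal/mol (the 3,5-difluorophenyl member) and 32.6 kcal/mol (the (methoxycarbonyl)methyl member); the 3,5-difluorophenyl member's reaction energy is the lower of the two, by 5.4 kcal/mol.

The difference, the (methoxycarbonyl)methyl member's reaction energy less the 3,5-difluorophenyl member's, is what a formal exchange would cost or give: the (methoxycarbonyl)methyl member's reaction forwards together with the 3,5-difluorophenyl member's backwards.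

The step from electronic energy to free energy changes the reaction energy of the 3,5-difluorophenyl member by -16.4 kcal/mol and that of the (methoxycarbonyl)methyl member by -15.7 kcal/mol; with its sign, the difference is +4.7 kcal/mol before and +5.4 kcal/mol after the change, 0.7 kcal/mol apart.

For 86 pairs from 41 reactions of the class, a reaction energy shifts by 16.4 kcal/mol in the median, a difference by 0.3 kcal/mol (sizes only); eight in ten differences change by 0.7 kcal/mol at most; a lower member can be named in electronic energy in 49 pairs: in free energy the same member is lower in 44, the other in none, and the call is too close in 5; that count includes this pair.

Looking ahead to the next pair of this class, the difference in free energy can be put equal to the one in electronic energy, a rule that is off by 0.7 kcal/mol or less eight times out of ten; in 44 of the 49 ranked pairs the lower member stays the same; single reaction energies are shifted at least twice as much, 16.4 kcal/mol against 0.3 kcal/mol in the median; the counts compare one setting with the other and give no verdict on the harmonic treatment.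

This pair's own difference changes by 0.7 kcal/mol between the two settings, within the rule's 0.7 kcal/mol; and the 3,5-difluorophenyl member keeps the lower reaction energy from electronic energy to free energy.

How often such an estimate holds was counted on some computed cases of the class; for further cases it may hold less often.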